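What sits on the reacting atoms? In the reaction `C[C:1]1([CH:6]=[O:2])N[CH:4]1[OH:5]>>C/[C:1](N[CH:4]=[O:5])=[CH:6]/[OH:2]`, C1 carries a methyl group and a formyl group whose carbon is C6 and whose oxygen is O2, while C4 carries a hydroxyl group, with O5 bearing H5, and one hydrogen. Sorted by what happens to the bonds, this step stands with steps that start from one molecule, from two public data sets, recomputed alike, in which likewise a hydrogen-oxygen bond forms, a carbon-carbon bond breaks, a hydrogen-oxygen bond breaks, a carbon-carbon single bond becomes a double bond, a carbon-oxygen single bond becomes a double bond and a carbon-oxygen double bond becomes a single bond. The class takes in which changing bonds share an atom and leaves out all else in a structure; in size the members go up to 10 non-hydrogen atoms.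

What kind of molecule is the reactant? It is a three-membered ring of C1, C4 and a nitrogen atom that bears one hydrogen. C1 has no hydrogen of its own: its four bonds run to the methyl carbon, C6, C4 and the nitrogen. C4 thus stands between the ring bonds and its hydroxyl group, and the formyl group hangs on the neighbouring ring carbon.

Which bonds change? Two bonds break, C1-C4 and O5-H5, and one forms, O2-H5. C4-O5 rises to a double bond, C1-C6 rises to a double bond, and C6-O2 drops to a single bond.

What is new in the product? It is an open chain and an enol: C4 is now a formyl carbon on the nitrogen, and C6 bears a hydroxyl group and one hydrogen.

Which atoms take part at the saddle point? There, H5, O5, C4, C1, C6 and O2 form a ring of six atoms.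

Both barriers are electronic energies in the gas phase, counted from the minimum at the reactant end of the path, on geometries from B3LYP-D3(BJ)/def2-SVP. This step's barrier is 7.0 kcal/mol at B3LYP-D3(BJ)/def2-SVP and 10.7 kcal/mol at ωB97M-V/def2-TZVP: it moves by +3.7 kcal/mol. Over 36 steps of the class, computed alike, that change has a median of +6.0 kcal/mol; its middle eight tenths run from +4.0 kcal/mol to +7.6 kcal/mol: this step lies under the lower end of that span. What carries over to a next step computed alike is the barrier at B3LYP-D3(BJ)/def2-SVP plus the class's median, with an allowance of 2.0 kcal/mol, as an estimate of the barrier at ωB97M-V/def2-TZVP: in the class itself that held for eight of ten or more of the steps. This step's own barriers, 7.0 kcal/mol at B3LYP-D3(BJ)/def2-SVP and 10.7 kcal/mol at ωB97M-V/def2-TZVP, differ by 3.7 kcal/mol; the class's median added gives a sum of 13.0 kcal/mol, 2.3 kcal/mol away: outside the allowance. This step is itself among the 36 steps counted.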